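Sketch the two starting materials side by side. `COC(=O)C[C:1]#[N+:6][S-:9]` and `CCC[C:1]#[N+:6][S-:9]` both have the chain of C1, N6 and S9, and they differ in the group on C1. In the (methoxycarbonyl)methyl member, C1 carries a methylene that bears a methyl ester. In the propyl member, C1 carries a plain propyl chain. The partner in both reactions is the acrylamide `[CH2:3]=[CH:7]C(=O)NC`, with the amide on C7 and a methylene end at C3. Two bonds form, C1-C7 and S9-C3. The varied group stands right on C1, an atom that gains a bond, and its ester lies one carbon away from that atom. The product `CNC(=O)[C@@H]1CSN=C1CC(=O)OC` has a five-membered ring.

The forecaster pictured the filled orbital of the dipole feeding the empty orbital of the acrylamide. Extra electron density at C1 and S9 should then speed the reaction. The forecaster expected the propyl chain to enrich the dipole slightly. It reasoned that the ester would pull electron density away through the methylene and deplete the dipole. The forecaster concluded that the propyl member would have the lower barrier, and it guessed a size for the gap.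

Barriers are counted from the separated molecules; unless something else is named they are given in electronic energy, in the gas phase, at ωB97M-V/def2-TZVP//B3LYP-D3(BJ)/def2-SVP. The blind forecast that the propyl member would have the lower barrier does not hold: the barrier in electronic energy above the separated molecules at ωB97M-V/def2-TZVP//B3LYP-D3(BJ)/def2-SVP in the gas phase for the (methoxycarbonyl)methyl member, -0.1 kcal/mol, is lower than that for the propyl member, 1.6 kcal/mol. As for the size of the gap, the blind forecast of 1.2 kcal/mol for the gap by which the propyl member would lie below the other, both barriers taken in electronic energy above the separated molecules at ωB97M-V/def2-TZVP//B3LYP-D3(BJ)/def2-SVP in the gas phase, came out 2.9 kcal/mol too large. Read from one member to the other, the barrier in electronic energy above the separated molecules at ωB97M-V/def2-TZVP//B3LYP-D3(BJ)/def2-SVP in the gas phase of the propyl member lies 1.7 kcal/mol above that of the (methoxycarbonyl)methyl member.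

Now the transition states. The group stands on C1. The bonds to ask about are C1-C7, which starts from that atom, and S9-C3, which starts from the other end of the chain. By bond order is meant the Wiberg bond order in the IAO basis, by charge the IAO charge, at B3LYP-D3(BJ)/def2-SVP. At the transition state of the (methoxycarbonyl)methyl member, S9-C3 and C1-C7 are about equally far along. Turning to the propyl chain, S9-C3 and C1-C7 are about equally far along at the transition state of the propyl member. The transition state is early in both members. Beyond those two bonds, the two members are about the same in the mean share of their change in bond order that the two forming bonds have made, the charge on C1, the charge on S9, the charge on C7, the charge on C3 and the synchronicity, all at the transition state.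

Counting through to the ring products, the reaction energy in electronic energy between the separate, relaxed molecules of the two sides at ωB97M-V/def2-TZVP//B3LYP-D3(BJ)/def2-SVP in the gas phase for the (methoxycarbonyl)methyl member, -57.4 kcal/mol, is lower than that for the propyl member, -51.3 kcal/mol. Seen with the method used for the geometries, the barrier in electronic energy above the separated molecules at B3LYP-D3(BJ)/def2-SVP in the gas phase for the (methoxycarbonyl)methyl member, -5.3 kcal/mol, is lower than that for the propyl member, -3.4 kcal/mol.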